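Which groups sit on or next to the reacting atoms of `C[c:4]1[n:5][n:1](-c2ccc(C#N)cc2)[c:7](=O)[o:6]1>>C[C:4]#[N+:5][N-:1]c1ccc(C#N)cc1.O=[C:7]=[O:6]`? C4 bears a methyl group. N1 bears a phenyl ring, with a cyano group para to N1 on that ring. C7 bears an unlabelled carbonyl oxygen outside the ring. N5 and O6 carry no substituent.

The step drawn here, read from left to right, is a loss of carbon dioxide from a 1,3,4-oxadiazol-2(3H)-one to a nitrile imine.

How are these atoms linked in the reactant, `C[c:4]1[n:5][n:1](-c2ccc(C#N)cc2)[c:7](=O)[o:6]1`? The molecule holds one ring of five atoms. Read around, C4 is bonded to N5, N5 to N1, N1 to C7, C7 to O6, and O6 back to C4. The two nitrogens are therefore neighbours, and O6 bridges C4 and C7. Every ring atom is bonded to its two ring neighbours, and no ring atom bears a hydrogen.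

Which bonds change? Two bonds break: C4-O6 and N1-C7. These two cuts open the ring at two places, so the molecule separates into two fragments. One holds C4, N5 and N1 with the methyl group and the phenyl ring. The other holds C7, O6 and the carbonyl oxygen. No bond forms between atoms that were unbonded in the reactant.

What is new in the products? The ring is gone, and the fragments are `C[C:4]#[N+:5][N-:1]c1ccc(C#N)cc1` and `O=[C:7]=[O:6]`. C4-N5 rises to a triple bond, with a positive formal charge on N5 and a negative one on N1. C7-O6 rises to a double bond, and C7 now bears two double bonds to oxygen.

The geometries come from B3LYP-D3(BJ)/def2-SVP; the barriers, electronic energies in the gas phase, count from the reactant at its lowest located minimum.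

The barrier of this step: 53.2 kcal/mol at B3LYP-D3(BJ)/def2-SVP; 50.7 kcal/mol at B3LYP-D3(BJ)/def2-TZVP; the move, -2.5 kcal/mol.

In its class, 54 steps computed alike, the same change comes to -2.6 kcal/mol in the median and to between -3.3 kcal/mol and -2.5 kcal/mol in eight of ten: this step lies at the upper edge of that span.

The barrier at B3LYP-D3(BJ)/def2-SVP with the class's median added came within 0.7 kcal/mol of the barrier at B3LYP-D3(BJ)/def2-TZVP in eight of ten or more of these steps: allow for as much on a next step of the class.

This step's own sum, 50.6 kcal/mol, misses its barrier at B3LYP-D3(BJ)/def2-TZVP by 0.1 kcal/mol: within the allowance; without the median added the miss is 2.5 kcal/mol; this step is one of the 54 steps counted.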